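`C[C@@H:6]1[CH:1]=[C:8](Cl)[CH2:4][S:7]1(=O)=O`

A: C6 carries a methyl group and C8 a chlorine, while S7, bonded to both C6 and C4, bears two oxygens. The ring as drawn has five atoms.

B: Write the step out.

A: Here it is: `C[C@@H:6]1[CH:1]=[C:8](Cl)[CH2:4][S:7]1(=O)=O>>C/[CH:6]=[CH:1]/[C:8](Cl)=[CH2:4].O=[S:7]=O`.

A: As drawn, from left to right, this step is a cheletropic loss of sulfur dioxide from a 3-sulfolene to a diene.

B: Which bonds change?

A: C6-S7 breaks and C4-S7 breaks. C6-C1 rises to a double bond, C8-C4 rises to a double bond, and C1-C8 drops to a single bond.

B: What would one expect from these structures alone?

A: One would expect a thermally allowed pericyclic fragmentation through a single transition state. The forecaster reasoned that the methyl group should weaken the neighbouring carbon-sulfur bond. It concluded that this should lower the barrier somewhat.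

B: And the energy of the whole step?

A: The forecaster reasoned that breaking two carbon-sulfur bonds would be costly. It argued that the conjugated diene and the release of stable sulfur dioxide should pay much of that back. It concluded that the step should be slightly endothermic in electronic energy.

B: So how high is the climb?

A: Barriers are counted from the reactant at its lowest located minimum; unless something else is named they are given in electronic energy, in the gas phase, at ωB97M-V/def2-TZVP//B3LYP-D3(BJ)/def2-SVP. The calculation finds a 32.4 kcal/mol barrier in electronic energy above the reactant at its lowest located minimum at ωB97M-V/def2-TZVP//B3LYP-D3(BJ)/def2-SVP in the gas phase.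

A: The blind forecast of 37.0 kcal/mol for the barrier in electronic energy above the reactant at its lowest located minimum at ωB97M-V/def2-TZVP//B3LYP-D3(BJ)/def2-SVP in the gas phase lies 4.6 kcal/mol over the calculated value.

B: What comes in with the vibrations?

A: Zero-point energy is the vibrational energy that a molecule keeps even at absolute zero. Including it, the calculation has a 30.2 kcal/mol barrier in electronic energy with zero-point energy above the reactant at its lowest located minimum at ωB97M-V/def2-TZVP//B3LYP-D3(BJ)/def2-SVP in the gas phase.

B: The next rungs?

A: Next comes a 30.7 kcal/mol barrier in enthalpy above the reactant at its lowest located minimum at ωB97M-V/def2-TZVP//B3LYP-D3(BJ)/def2-SVP in the gas phase. Then the ladder reaches a 29.5 kcal/mol barrier in free energy (harmonic, 1 atm) above the reactant at its lowest located minimum at ωB97M-V/def2-TZVP//B3LYP-D3(BJ)/def2-SVP in the gas phase.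

B: And the treatment of low modes?

A: That variant gives a 29.5 kcal/mol barrier in free energy (low modes after Grimme, 1 atm) above the reactant at its lowest located minimum at ωB97M-V/def2-TZVP//B3LYP-D3(BJ)/def2-SVP in the gas phase.

B: The standard state?

A: Its counterpart is a 29.5 kcal/mol barrier in free energy (low modes after Grimme, 1 M) above the reactant at its lowest located minimum at ωB97M-V/def2-TZVP//B3LYP-D3(BJ)/def2-SVP in the gas phase.

B: Now keep the geometries and change the method.

A: Keeping the structures of the saddle point and of the minima on both sides as B3LYP-D3(BJ)/def2-SVP gave them, the barrier in electronic energy above the reactant at its lowest located minimum in the gas phase is 19.2 kcal/mol at B3LYP-D3(BJ)/def2-SVP, 30.3 kcal/mol at PBE0-D3(BJ)/def2-TZVP, 31.8 kcal/mol at ωB97X-D/def2-TZVP and 32.4 kcal/mol at ωB97M-V/def2-TZVP.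

B: Measured against the method that made the geometries?

A: Set against B3LYP-D3(BJ)/def2-SVP, PBE0-D3(BJ)/def2-TZVP//B3LYP-D3(BJ)/def2-SVP raises the barrier, counted from the reactant at its lowest located minimum, by 11.1 kcal/mol, both in electronic energy in the gas phase. Likewise, set against B3LYP-D3(BJ)/def2-SVP, ωB97X-D/def2-TZVP//B3LYP-D3(BJ)/def2-SVP raises the barrier, counted from the reactant at its lowest located minimum, by 12.6 kcal/mol, both in electronic energy in the gas phase.

B: What about a solvent?

A: Going from the gas phase to a conductor-like polarizable continuum model of acetonitrile at B3LYP-D3(BJ)/def2-SVP, in electronic energy, moves the barrier, counted from the reactant at its lowest located minimum, by 0.0 kcal/mol, which counts as about the same, and going from the gas phase to the SMD (solvation model based on density) continuum model of acetonitrile at B3LYP-D3(BJ)/def2-SVP, in electronic energy, moves the barrier, counted from the reactant at its lowest located minimum, by 0.1 kcal/mol, which counts as about the same. Going from the gas phase to a conductor-like polarizable continuum model of toluene at B3LYP-D3(BJ)/def2-SVP, in electronic energy, moves the barrier, counted from the reactant at its lowest located minimum, by 0.1 kcal/mol, which counts as about the same, and going from the gas phase to the SMD (solvation model based on density) continuum model of toluene at B3LYP-D3(BJ)/def2-SVP, in electronic energy, moves the barrier, counted from the reactant at its lowest located minimum, by 0.1 kcal/mol, which counts as about the same.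

B: Where does the step lead?

A: It arrives at a 13.6 kcal/mol reaction energy in electronic energy between the minima at the two ends of the path at ωB97M-V/def2-TZVP//B3LYP-D3(BJ)/def2-SVP in the gas phase. Beside that stands a 1.8 kcal/mol reaction energy in electronic energy between the minima at the two ends of the path at B3LYP-D3(BJ)/def2-SVP in the gas phase. For the fully parted products the calculation has a 14.9 kcal/mol reaction energy in electronic energy between the separate, relaxed molecules of the two sides at ωB97M-V/def2-TZVP//B3LYP-D3(BJ)/def2-SVP in the gas phase.

A: The blind forecast of 8.0 kcal/mol for the reaction energy in electronic energy between the separate, relaxed molecules of the two sides at ωB97M-V/def2-TZVP//B3LYP-D3(BJ)/def2-SVP in the gas phase lies 6.9 kcal/mol under the calculated value.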